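Which bonds have to be made and broken, and between which labelled atoms, in `CC[C:2]#[N+:8][CH2-:9].COC(=O)C[C:4]#[CH:3]>>CC[C:2]1=[N:8][CH2:9][C:4](CC(=O)OC)=[CH:3]1`? As drawn, from left to right, this step is a 1,3-dipolar cycloaddition of a nitrile ylide to an alkyne. You make two bonds, C2-C3 and C9-C4, and you break none. What are the two molecules? The ylide is a chain of three atoms, C2, N8 and C9: C2 carries an ethyl group and a triple bond to N8, N8 carries the formal positive charge, and C9 is a methylene end with the formal negative charge. And the alkyne? Its C3 is the terminal carbon, with one hydrogen, and its C4 carries a methylene group that leads on to a methyl ester group. The new C2-C3 bond ties the ethyl-bearing carbon to that terminal carbon, and the new C9-C4 bond ties the methylene end to the carbon with the ester side chain. What do you get? The product is a neutral five-membered ring of C2, N8, C9, C4 and C3, with one double bond from C2 to N8 and one from C3 to C4. Every barrier here is an electronic energy at B3LYP-D3(BJ)/def2-SVP; the geometries are those optimised in the gas phase, and a solvent model enters by single-point energies on them; barriers are heights above the separated molecules. This step's barrier is 5.7 kcal/mol in the gas phase and 7.7 kcal/mol in a conductor-like polarizable continuum model of acetonitrile, a shift of +2.0 kcal/mol with the change of medium. Taking the 305 counted steps of the class together, a median shift of +1.8 kcal/mol is found, and a span of +1.1 kcal/mol to +2.6 kcal/mol for eight of ten; this step belongs to those counted and lies within that span. As for a further step of this class, the estimate of the barrier in the conductor-like model of acetonitrile is the value in the gas phase plus 1.8 kcal/mol; the margin on that is 0.8 kcal/mol, the farthest that the span runs from its median; the margin takes up the spread of the shift: how near a continuum model comes to a real solvent is another matter. Worked through for this step, 5.7 kcal/mol plus 1.8 kcal/mol equals 7.5 kcal/mol; the calculation in the conductor-like model of acetonitrile gives 7.7 kcal/mol, and that leaves 0.2 kcal/mol, inside the margin; with nothing added the gap would be 2.0 kcal/mol.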